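The bonds to make and break can be read from the drawing: `COC(=O)[C:6](C#N)=[N+:7]=[N-:4].CO[C:9]#[C:5]C>>COC(=O)[C@:6]1(C#N)[N:7]=[N:4][C:5](C)=[C:9]1OC`. The step drawn here, read from left to right, is a 1,3-dipolar cycloaddition of a diazo compound to an alkyne. Which bonds have to be made? Two: C6-C9 and N4-C5. Which have to be broken? None outright, but C6-N7 drops to a single bond, and C9-C5, the triple bond of the alkyne, becomes a double bond. What do you have on each side of the plus sign? In the diazo compound, C6 carries a methyl ester group and a cyano group and is doubly bonded to N7, the central nitrogen, which has the positive formal charge; the terminal nitrogen, N4, has the negative one. The alkyne has two different ends: C9 bears a methoxy group and C5 a methyl group. What is new in the product? A five-membered ring containing both nitrogens. C6 is now a ring carbon with four single bonds, still holding its ester and cyano groups, and the methyl and methoxy groups stand on the new ring double bond. Counted from the complex of the two partners: electronic energies, gas phase, geometries from B3LYP-D3(BJ)/def2-SVP throughout. The barrier of this step: 30.4 kcal/mol at M06-2X/def2-TZVP; 28.0 kcal/mol at ωB97M-V/def2-TZVP; the move, -2.4 kcal/mol. In its class 54 steps are computed alike, median move -1.5 kcal/mol; eight of ten moves range from -2.1 kcal/mol to -1.1 kcal/mol: this step lies under the lower end of that span. For a next step computed alike expect the barrier at ωB97M-V/def2-TZVP within 0.6 kcal/mol of its barrier at M06-2X/def2-TZVP plus the class's median: no fewer than eight of ten counted steps lay within the allowance. Left as it stands, this step's 30.4 kcal/mol at M06-2X/def2-TZVP lies 2.4 kcal/mol from its barrier at ωB97M-V/def2-TZVP; the median puts the sum at 28.9 kcal/mol, a distance of 0.9 kcal/mol: outside the allowance. This step is itself among the 54 steps counted.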